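Where does the transition state lie when these two molecules join into a ring, and how high is it?

Good question, and we can take it slowly, starting at the reactant end, where every bond still stands as drawn on the left of the arrow. Here is the reaction with its labels: `COC(=O)[C:5]#[N+:4][N-:6]C.CN(C)C(=O)[C:2]#[CH:8]>>COC(=O)[c:5]1[n:4][n:6](C)[cH:8][c:2]1C(=O)N(C)C`.

As drawn, from left to right, this step is a 1,3-dipolar cycloaddition of a nitrile imine to an alkyne.

Read the left side atom by atom. In the nitrile imine, C5 carries the ester group and is triple-bonded to N4. N4 bears the formal positive charge and is joined to N6, which bears the formal negative charge and a methyl group. In the alkyne, C2 carries the dimethylamide group and is triple-bonded to C8, which carries a hydrogen.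

Now read the right side. The atoms C5, N4, N6, C8 and C2 make up a five-membered ring, with the ester group still on C5, the dimethylamide group still on C2 and the methyl group still on N6. Two bonds form, C5-C2 and N6-C8, and they close the ring. C5-N4 and C2-C8, triple bonds on the left, are ring bonds on the right.

Two terms are needed for what comes next. Unless something else is named, an energy here is an electronic energy at B3LYP-D3(BJ)/def2-SVP in the gas phase, and a barrier is counted from the complex of the two partners. By bond order is meant the Wiberg bond order in the IAO basis.

Let us take your question in its parts, keeping our eyes on the atom pairs C5 and C2, N6 and C8. Where does the transition state lie? The transition state lies at 22% of the stretch of the path in which the bonds change. What do C5-C2 and N6-C8 look like at that place on the path? At 22% of the stretch of the path in which the bonds change the electronic energy at B3LYP-D3(BJ)/def2-SVP in the gas phase is 12.1 kcal/mol above the complex of the two partners, with C5-C2 at 2.36 Å (bond order 0.20), N6-C8 at 2.35 Å (0.21).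

And how high is the climb? The climb comes out as a barrier in electronic energy above the complex of the two partners at B3LYP-D3(BJ)/def2-SVP in the gas phase that comes to 12.1 kcal/mol. Beside it stands a barrier in electronic energy above the complex of the two partners at ωB97M-V/def2-TZVP//B3LYP-D3(BJ)/def2-SVP in the gas phase that comes to 13.1 kcal/mol.

Is this an early or a late transition state? Early or late is judged here by the bond orders: on average the two forming bonds have come 16% of their way at the transition state (early under 40%, late over 60%), which makes it early; the place on the way, in per cent of the stretch, is a second measure. Along the path the bonds change in one stage.

Now go on along the path and read C5-C2 and N6-C8 once more. At 74% of the stretch of the path in which the bonds change the electronic energy at B3LYP-D3(BJ)/def2-SVP in the gas phase is 41.2 kcal/mol below the complex of the two partners, with C5-C2 at 1.66 Å (bond order 0.98), N6-C8 at 1.77 Å (0.90). From the point at 74% of that stretch the energy has 61.8 kcal/mol yet to fall to the minimum at the product end of the path. The calculation gives a reaction energy of -103.0 kcal/mol in electronic energy between the minima at the two ends of the path at B3LYP-D3(BJ)/def2-SVP in the gas phase.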